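`C[Si:3](C)(C)[N:7]1CC[C:8]1=[O:9]>>C[Si:3](C)(C)[O:9][C:8]1=[N:7]CC1`

`CC(=O)[C@@H]1C[N:7]([Si:3](C)(C)C)[C:8]1=[O:9]>>CC(=O)[C@@H]1C[N:7]=[C:8]1[O:9][Si:3](C)(C)C`

Taken from left to right as drawn, the one reaction is a 1,3-shift of a silyl group from nitrogen to oxygen and so is the other.

The single change between the two structures lies on one ring carbon: the acetyl member carries an acetyl group there, and the hydrogen member carries a hydrogen in its place. On the left-hand side of each reaction stands a four-membered ring of one nitrogen and three carbons, with a trimethylsilyl group on the nitrogen and a carbonyl oxygen on the neighbouring ring carbon. The labels call the silicon Si3, the ring nitrogen N7, the carbonyl carbon C8 and its oxygen O9. On the right-hand side of each reaction, the trimethylsilyl group stands on O9: Si3-O9 is the new bond, and Si3-N7 is gone. N7-C8 rises to a double bond, and C8-O9 drops to a single bond. The ring carbon that bears the acetyl group is bonded directly to C8, so on both sides the group sits next to an atom whose bonds change. That carbon has no bond to N7: C8 stands between them one way round the ring, a methylene carbon the other way.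

The same structures, optimised at B3LYP-D3(BJ)/def2-SVP, are used for both kinds of energy, and the harmonic frequencies come from that level; only the kind of energy changes; level and medium stay B3LYP-D3(BJ)/def2-SVP and the gas phase; reaction energies are ranked with their signs, the more negative being the lower, and not ranked at 1.0 kcal/mol or less apart; either member's reaction energy is a difference between the reactant and the product, each at its lowest located minimum: right-hand side less left-hand side; the conditions behind a free energy are an ideal gas at 1 atm for each molecule, and 298.15 K.

In electronic energy the hydrogen member shows a reaction energy of 12.4 kcal/mol, the acetyl member one of 14.5 kcal/mol, so that the hydrogen member lies 2.1 kcal/mol lower.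

In free energy the reaction energy of the hydrogen member is 13.1 kcal/mol and that of the acetyl member 14.7 kcal/mol; the difference comes to 1.6 kcal/mol, and the lower value belongs to the hydrogen member.

The difference, the acetyl member's reaction energy less the hydrogen member's, is what a formal exchange would cost or give: the acetyl member's reaction forwards together with the hydrogen member's backwards.

As the kind of energy changes, the hydrogen member's reaction energy shifts by +0.7 kcal/mol, the acetyl member's by +0.2 kcal/mol; the difference between the two changes by 0.5 kcal/mol, from +2.1 kcal/mol to +1.6 kcal/mol.

For 216 pairs from 160 reactions of the class, the median shift of a reaction energy is 0.9 kcal/mol in size, the median change of a difference 0.5 kcal/mol; eight in ten differences change by 1.0 kcal/mol or less; of 95 pairs with a lower member in electronic energy, that member is still the lower in free energy in 66, the other one in none, and the call is too close in 29; this pair is part of that count.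

If a further pair from the class is to be judged, the difference in electronic energy serves as the estimate in free energy, to within 1.0 kcal/mol eight times out of ten; the ranking is kept in 66 of 95 ranked pairs; one reaction energy alone shifts by 0.9 kcal/mol in the median, more than the 0.5 kcal/mol of a difference but short of double; whether the harmonic treatment is right in itself, these counts do not say.

This pair: a change of 0.5 kcal/mol in the difference, within the 1.0 kcal/mol that covers eight pairs in ten; in electronic energy as in free energy, the lower reaction energy belongs to the hydrogen member.

How often such an estimate holds was counted on some computed cases of the class; for further cases it may hold less often.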